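`NC(=O)[C:3](/[CH:5]=[CH:4]/COC[CH:8]=[CH2:2])=[CH2:7]`

The primary amide group sits on C3, which is double-bonded to the methylene end C7 and single-bonded to C5. C5 is double-bonded to C4. From C4 a chain of a methylene, an ether oxygen and a second methylene runs to C8, and the double bond of C8 ends in the methylene C2. The step as drawn is `NC(=O)[C:3](/[CH:5]=[CH:4]/COC[CH:8]=[CH2:2])=[CH2:7]>>NC(=O)[C:3]1=[CH:5][C@H:4]2COC[C@@H:8]2[CH2:2][CH2:7]1`. The step drawn here, read from left to right, is an intramolecular Diels-Alder reaction.

Which bonds must change? Two bonds form, C4-C8 and C7-C2. C5-C3 rises to a double bond, and C4-C5, C3-C7 and C8-C2 each drop to a single bond. The drawn product holds a six-membered ring fused to a five-membered ring that contains the ether oxygen.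

What would one foresee from these structures alone? The forecaster reasoned that the step would pass a single transition state in one stage, with no intermediate. It reasoned that the chain would pull C4 and C8 close, and that closing the ring through the ether oxygen should bring this pair in before C7 and C2. It judged that this tether effect should outweigh any bias from the amide on C3. The forecaster judged the terminal alkene to be unactivated and the amide to give only modest activation. It expected an ordinary barrier for such partners, lowered somewhat by their being linked in one molecule. It also expected a central transition state.

What scale do the energies use? What follows is electronic energy at B3LYP-D3(BJ)/def2-SVP in the gas phase, with each barrier counted from the minimum at the reactant end of the path, wherever nothing else is named. And the bond orders? The bond orders are of Wiberg's kind, in the IAO basis.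

How far apart are C4 and C8, and C7 and C2? 4% of the way along the stretch of the path in which the bonds change, the electronic energy at B3LYP-D3(BJ)/def2-SVP in the gas phase lies 10.7 kcal/mol above the minimum at the reactant end of the path; C4-C8 measures 2.64 Å (bond order 0.06), C7-C2 measures 2.79 Å (0.06).

Where does the transition state lie? The transition state is reached at 45% of the stretch of the path in which the bonds change. The blind forecast that the transition state would be central does not hold: the two forming bonds have made 32% of their change in bond order at the transition state, on average: by that measure (under 40% early, over 60% late) it is early; where it lies on the way, in per cent of the stretch, is another measure. The ring fusion at this saddle point is trans.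

How high is the barrier? The calculation gives a 22.3 kcal/mol barrier above the minimum at the reactant end of the path, in electronic energy at ωB97M-V/def2-TZVP//B3LYP-D3(BJ)/def2-SVP in the gas phase. The path's own energies give a 17.6 kcal/mol barrier above the minimum at the reactant end of the path, in electronic energy at B3LYP-D3(BJ)/def2-SVP in the gas phase. The blind forecast of 24.0 kcal/mol for the barrier in electronic energy above the minimum at the reactant end of the path at B3LYP-D3(BJ)/def2-SVP in the gas phase proved 6.4 kcal/mol too high.

Do C4-C8 and C7-C2 change in sequence or in concert? The blind forecast that C4-C8 would change before C7-C2 along the path does not hold: along the path C7-C2 and C4-C8 change together. C7-C2 and C4-C8 are about equally far along at the transition state.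

How many stages does the path have? The blind forecast that the path would run in one stage holds: the path has a single stage.

How short do C4-C8 and C7-C2 become? 96% of the way along the stretch of the path in which the bonds change, the electronic energy at B3LYP-D3(BJ)/def2-SVP in the gas phase lies 24.5 kcal/mol below the minimum at the reactant end of the path; C4-C8 measures 1.68 Å (bond order 0.89), C7-C2 measures 1.67 Å (0.95). The path goes on beyond the point at 96% of that stretch: the energy there is still 12.9 kcal/mol above the minimum at the product end of the path. The step has a reaction energy that comes to -37.4 kcal/mol between the minima at the two ends of the path, in electronic energy at B3LYP-D3(BJ)/def2-SVP in the gas phase.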